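The methoxy member: `CO[C:5](=[CH2:4])[CH2:6][O:9][C:7]#[N:2]>>CO[C:5]([CH2:4][N:2]=[C:7]=[O:9])=[CH2:6]`

The trimethylsilyl member: `C[Si](C)(C)[C:5](=[CH2:4])[CH2:6][O:9][C:7]#[N:2]>>C[Si](C)(C)[C:5]([CH2:4][N:2]=[C:7]=[O:9])=[CH2:6]`

The pair shown is made of two reactions of a single class: from left to right as drawn, a [3,3]-sigmatropic rearrangement of an allylic cyanate or thiocyanate to an isocyanate or isothiocyanate each time.

One group is swapped between these two reactions: the methoxy member has a methoxy group on C5 where the trimethylsilyl member has a trimethylsilyl group. What goes in, for both members, is an allylic cyanate. C5 has a double bond to the end methylene C4 and a single bond to the methylene C6; C6 holds O9, and O9 holds C7, which is triple-bonded to N2. What comes out is an allylic isocyanate. Now C4 is the methylene that carries the nitrogen, C6 is the end methylene, and the chain N2, C7, O9 is attached at C4, with double bonds from C7 to both its neighbours. The right-hand side has a new bond, N2-C4, and the O9-C6 bond is lost. C6-C5 rises to a double bond, and C5-C4 drops to a single bond. C7-O9 rises to a double bond, and N2-C7 drops to a double bond. The changed group is bonded to C5 on both sides. That puts it on an atom whose bonds change, though neither the new bond nor the lost one touches C5: the group stands next to C4 and C6 by way of C5, and further off from N2, O9 and C7.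

Which member has the lower, that is the more negative, reaction energy is said only for differences above 1.0 kcal/mol; only the kind of energy changes; level and medium stay B3LYP-D3(BJ)/def2-SVP and the gas phase; for both members the reaction energy is taken between the reactant and the product, each at its lowest located minimum, right-hand side less left-hand side; reactants and products keep the structures optimised at B3LYP-D3(BJ)/def2-SVP, where their harmonic frequencies are computed as well; free energy is meant at 298.15 K, with each molecule as an ideal gas at 1 atm.

Taken in electronic energy, the reaction energy is -32.5 kcal/mol in the methoxy member's case and -30.0 kcal/mol in the trimethylsilyl member's; the two differ by 2.5 kcal/mol, with the methoxy member the lower.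

The methoxy member has a reaction energy of -31.8 kcal/mol in free energy, the trimethylsilyl member one of -29.4 kcal/mol; the difference comes to 2.4 kcal/mol, and the lower value belongs to the methoxy member.

The difference, the trimethylsilyl member's reaction energy less the methoxy member's, is itself a reaction energy: that of a formal exchange, the trimethylsilyl member's reaction run forwards and the methoxy member's run backwards.

The step from electronic energy to free energy changes the reaction energy of the methoxy member by +0.7 kcal/mol and that of the trimethylsilyl member by +0.6 kcal/mol: the difference goes from +2.5 kcal/mol to +2.4 kcal/mol, a change of 0.1 kcal/mol.

Within the class (205 counted pairs from 147 reactions), one reaction energy shifts by 0.6 kcal/mol and a pair's difference by 0.7 kcal/mol (median sizes); in eight pairs out of ten the difference changes by 1.3 kcal/mol at most; 151 pairs can be ranked in electronic energy, and in free energy the ranking is unchanged in 121, reversed in none and lost, as too close, in 30; that count includes this pair.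

If a further pair from the class is to be judged, estimate the difference in free energy by the one in electronic energy; eight times out of ten the two lie within 1.3 kcal/mol; in 121 of the 151 ranked pairs the lower member stays the same; for a single reaction energy the median shift, 0.6 kcal/mol, is not above the 0.7 kcal/mol by which a difference changes; what is measured is the change of the kind of energy, not the error of the harmonic treatment.

This pair: a change of 0.1 kcal/mol in the difference, within the 1.3 kcal/mol that covers eight pairs in ten; and the methoxy member keeps the lower reaction energy from electronic energy to free energy.

How often such an estimate holds was counted on some computed cases of the class; for further cases it may hold less often.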